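`CS[c:9]1o[cH:8][cH:2][cH:1]1.C/[CH:6]=[CH:3]/C#N`

Bonds to make come to mind before anything else: C9-C6 forms, and C8-C3 forms. I read them off `CS[c:9]1o[cH:8][cH:2][cH:1]1.C/[CH:6]=[CH:3]/C#N>>CS[C@@:9]12O[C@@H:8]([CH:2]=[CH:1]1)[C@H:3](C#N)[C@H:6]2C`. C9 is the furan carbon that carries the methylthio group. C8 is the ring carbon on the other side of the oxygen. C6 bears the methyl group of `C/[CH:6]=[CH:3]/C#N`, and C3 bears the cyano group. C9-C1 drops to a single bond. C2-C8 drops to a single bond. C1-C2 rises to a double bond. C6-C3 drops to a single bond. The reacting atoms close a ring of six at the transition state, and its shape is exo.

One saddle point, then. How high is it? And which number do I mean when I say that?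

I fix the convention now: the level is ωB97M-V/def2-TZVP//B3LYP-D3(BJ)/def2-SVP in the gas phase and the energies are given in electronic energy, unless something else is named; a barrier is counted from the separated molecules. On that footing the calculation gives a barrier in electronic energy above the separated molecules at ωB97M-V/def2-TZVP//B3LYP-D3(BJ)/def2-SVP in the gas phase that comes to 21.0 kcal/mol.

Now I go through the kinds of energy in turn. With vibrations at rest included I get a barrier in electronic energy with zero-point energy above the separated molecules at ωB97M-V/def2-TZVP//B3LYP-D3(BJ)/def2-SVP in the gas phase that comes to 22.5 kcal/mol. The thermal part comes next, and going from electronic energy to enthalpy at B3LYP-D3(BJ)/def2-SVP in the gas phase moves the barrier, counted from the separated molecules, by 0.6 kcal/mol, which counts as about the same. Then the free energy: going from electronic energy to free energy (harmonic, 1 atm) at B3LYP-D3(BJ)/def2-SVP in the gas phase raises the barrier, counted from the separated molecules, by 15.4 kcal/mol. That puts me at a barrier in free energy (harmonic, 1 atm) above the separated molecules at ωB97M-V/def2-TZVP//B3LYP-D3(BJ)/def2-SVP in the gas phase that comes to 36.4 kcal/mol.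

What about the soft vibrations? Grimme's treatment places the entropy of each vibration between that of a harmonic oscillator and that of a free rotor, nearer the rotor the softer the vibration is, while zero-point energy and enthalpy stay harmonic. Treated that way, the same saddle point has a barrier in free energy (low modes after Grimme, 1 atm) above the separated molecules at ωB97M-V/def2-TZVP//B3LYP-D3(BJ)/def2-SVP in the gas phase that comes to 36.6 kcal/mol. I change the standard state and find a barrier in free energy (low modes after Grimme, 1 M) above the separated molecules at ωB97M-V/def2-TZVP//B3LYP-D3(BJ)/def2-SVP in the gas phase that comes to 34.7 kcal/mol.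

Next question: what do other levels give on the same geometries? Side by side, with the saddle point and the minima on both sides kept as optimised at B3LYP-D3(BJ)/def2-SVP, the barrier in electronic energy above the separated molecules in the gas phase comes to 17.7 kcal/mol at B3LYP-D3(BJ)/def2-SVP, 22.1 kcal/mol at B3LYP-D3(BJ)/def2-TZVP, 21.5 kcal/mol at M06-2X/def2-TZVP and 21.0 kcal/mol at ωB97M-V/def2-TZVP. Against the geometry's own level, set against B3LYP-D3(BJ)/def2-SVP, B3LYP-D3(BJ)/def2-TZVP//B3LYP-D3(BJ)/def2-SVP raises the barrier, counted from the separated molecules, by 4.4 kcal/mol, both in electronic energy in the gas phase. Likewise, set against B3LYP-D3(BJ)/def2-SVP, M06-2X/def2-TZVP//B3LYP-D3(BJ)/def2-SVP raises the barrier, counted from the separated molecules, by 3.8 kcal/mol, both in electronic energy in the gas phase.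

The medium is what remains. For toluene, going from the gas phase to a conductor-like polarizable continuum model of toluene at B3LYP-D3(BJ)/def2-SVP, in electronic energy, moves the barrier, counted from the separated molecules, by 0.1 kcal/mol, which counts as about the same. With the other model of it, going from the gas phase to the SMD (solvation model based on density) continuum model of toluene at B3LYP-D3(BJ)/def2-SVP, in electronic energy, moves the barrier, counted from the separated molecules, by 0.9 kcal/mol, which counts as about the same. For acetonitrile, going from the gas phase to a conductor-like polarizable continuum model of acetonitrile at B3LYP-D3(BJ)/def2-SVP, in electronic energy, moves the barrier, counted from the separated molecules, by 0.3 kcal/mol, which counts as about the same. And finally, going from the gas phase to the SMD (solvation model based on density) continuum model of acetonitrile at B3LYP-D3(BJ)/def2-SVP, in electronic energy, moves the barrier, counted from the separated molecules, by 0.3 kcal/mol, which counts as about the same.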